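Start with the two molecules as drawn. The diazo partner, `CC[CH:1]=[N+:6]=[N-:8]`, has an ethyl group and one hydrogen on its carbon C1, with N6 in the middle of the chain and N8 at the end. N6 carries the formal plus charge and N8 the formal minus charge. The alkyne, `C[C:7]#[C:9]c1cccnc1`, has a methyl group on C7 and a pyridyl ring on C9. One ring carbon stands between the point of attachment and the ring nitrogen. Neither alkyne carbon bears a hydrogen, and the two ends of the triple bond carry different groups.

The two ends of the diazo unit, C1 and N8, have to bond to C7 and C9, and a five-membered ring closes. That can happen in two ways, and each way gives a different product. Path 2 makes C1-C9 and N8-C7: `CC[CH:1]=[N+:6]=[N-:8].C[C:7]#[C:9]c1cccnc1>>CC[C@H:1]1[N:6]=[N:8][C:7](C)=[C:9]1c1cccnc1`. Here the pyridyl ring ends up on the ring carbon next to C1, and the methyl group ends up on the ring carbon next to N8. Path 1 makes C1-C7 and N8-C9: `CC[CH:1]=[N+:6]=[N-:8].C[C:7]#[C:9]c1cccnc1>>CC[C@@H:1]1[N:6]=[N:8][C:9](c2cccnc2)=[C:7]1C`. Here the two groups swap places, with methyl on the carbon next to C1 and pyridyl on the carbon next to N8. On either path two bonds form, C1-N6 drops to a single bond, C7-C9 drops from a triple to a double bond, and C1 keeps its ethyl group.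

The forecaster reasoned that C1 would be the stronger nucleophilic end of the diazo partner and N8 the weaker one. It thought that the pyridyl ring would polarize the triple bond and put the largest acceptor coefficient on C7. The forecaster reasoned that pairing C1 with C7 and N8 with C9 would give the best orbital match. The forecaster argued that path 2 would mismatch those coefficients and would press the ethyl group on C1 against the flat pyridyl ring on C9. The forecaster expected that path 1 would have the lower barrier. The forecaster judged that the moderate pull of the pyridyl ring would keep the gap between the paths clear but limited.

What follows is electronic energy at ωB97M-V/def2-TZVP on geometries from B3LYP-D3(BJ)/def2-SVP in the gas phase, with each barrier counted from the separated molecules, wherever nothing else is named. The blind forecast that path 1 would have the lower barrier does not hold: the barrier in electronic energy above the separated molecules at ωB97M-V/def2-TZVP//B3LYP-D3(BJ)/def2-SVP in the gas phase on path 2, 15.0 kcal/mol, is lower than that on path 1, 16.2 kcal/mol. On the size of the gap, the blind forecast of 2.5 kcal/mol for the gap by which path 1 would lie below the other, both barriers taken in electronic energy above the separated molecules at ωB97M-V/def2-TZVP//B3LYP-D3(BJ)/def2-SVP in the gas phase, came out 3.7 kcal/mol too large. Path 2 is favoured over path 1, of the paths computed, and the barrier in electronic energy above the separated molecules at ωB97M-V/def2-TZVP//B3LYP-D3(BJ)/def2-SVP in the gas phase of path 2 lies 1.2 kcal/mol below that of path 1.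

A chemist holding these two products wants to know what tells the two saddle points apart. At the transition state of each path the reacting atoms form a ring of five atoms. Bond progress and charge are the next things to look at. Bond orders are Wiberg bond orders in the IAO basis and charges are IAO charges, at B3LYP-D3(BJ)/def2-SVP. For the position along the path, the transition state is early in both paths. The two paths are about the same in the mean share of their change in bond order that the two forming bonds have made, the charge on C1 and the charge on N8, all at the transition state.

How evenly do the two new bonds grow at each transition state? The synchronicity at the transition state of path 1, 0.76, is smaller than that at the transition state of path 2, 0.94.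

The alkyne carbons are the atoms that end up bonded differently on the two paths, and their charges come next. Path 2 has -0.11 e on C9 at the transition state of path 2 and -0.04 e on C7. Path 1 has -0.10 e on C9 at the transition state of path 1 and -0.06 e on C7.

Now the two products. Path 2 has a reaction energy on path 2 of -58.9 kcal/mol in electronic energy between the separate, relaxed molecules of the two sides at ωB97M-V/def2-TZVP//B3LYP-D3(BJ)/def2-SVP in the gas phase. Path 1 has a reaction energy on path 1 of -57.9 kcal/mol in electronic energy between the separate, relaxed molecules of the two sides at ωB97M-V/def2-TZVP//B3LYP-D3(BJ)/def2-SVP in the gas phase.

One check on the barriers remains: the barrier in electronic energy above the separated molecules at B3LYP-D3(BJ)/def2-SVP in the gas phase on path 1, 12.8 kcal/mol, and that on path 2, 12.0 kcal/mol, are about the same.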